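Question: in the step `O=[C:7]([CH:8]=[N+:2]=[N-:4])[CH2:5]COC(F)(F)F>>[N:4]#[N:2].O=[C:7]=[CH:8][CH2:5]COC(F)(F)F`, which bonds form, which break, and what sits at the reacting atoms?

C7 is a carbonyl carbon flanked by the two other reacting carbons: C8 carries the diazo group, made of N2 and N4, and one hydrogen, while C5 is a methylene carbon that carries a second methylene and, beyond it, a trifluoromethoxy group. The reactant `[N-:4]=[N+:2]=[CH:8][C:7](=O)[CH2:5]COC(F)(F)F` is a diazo ketone, with a formal positive charge on N2 and a formal negative charge on N4. The product side holds two molecules: dinitrogen, `[N:4]#[N:2]`, made of N2 and N4, and the ketene `O=[C:7]=[CH:8][CH2:5]COC(F)(F)F`, in which C7 is doubly bonded to both its oxygen and C8.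

As drawn, from left to right, this step is a Wolff rearrangement.

Two bonds break and one forms. C8-N2 breaks, which separates the N2 and N4 unit from the carbon skeleton, and N2-N4, drawn double in the reactant, is drawn triple in dinitrogen; neither nitrogen bears a formal charge on the product side. C5-C7 breaks in the same step and the new bond C5-C8 forms, which gives the methylene carbon C5 a different carbon partner. C7-C8 rises to a double bond. C7 has three neighbours in the reactant and two in the ketene, whereas C8 has three on each side.

Throughout this class one molecule becomes two; geometries, harmonic frequencies and energies are all computed at B3LYP-D3(BJ)/def2-SVP in the gas phase; a reaction energy here is the product side's energy less the reactant side's, taken between the separate, relaxed molecules of the two sides.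

This step has an electronic reaction energy of -22.1 kcal/mol; with zero-point energy it stands at -24.8 kcal/mol: a correction of -2.7 kcal/mol.

The correction is a change in zero-point energy, the energy that every vibration keeps even at absolute zero: where one molecule splits, some of its vibrations turn into translation and rotation of the two parts, which takes from the product side's zero-point energy.

Over all 8,144 computed steps in which one molecule becomes two, whatever their class, none larger than 24 non-hydrogen atoms, the corrections centre on a median of -3.8 kcal/mol, with four in five between -5.0 kcal/mol and -2.4 kcal/mol; a step of an unknown class can go by this: take 3.8 kcal/mol off its electronic reaction energy, give or take 1.4 kcal/mol.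

For the 110 steps counted in this class alone the correction has a median of -2.9 kcal/mol and spans -3.0 kcal/mol to -2.7 kcal/mol in four cases of five; the step told here stands at the upper end of that range.

For a further step of the class: take 2.9 kcal/mol off its electronic reaction energy to obtain the one with zero-point energy; margin 0.2 kcal/mol, that range's farthest reach from its median; neither margin says how accurate a reaction energy is at this level: each measures the spread of the correction.

For this step the count of molecules alone leads to -25.9 kcal/mol, the calculation to -24.8 kcal/mol: a gap of 1.1 kcal/mol, inside the count's margin of 1.4 kcal/mol.

By the class's rule the estimate is -22.1 kcal/mol less 2.9 kcal/mol, or -25.0 kcal/mol: a gap of 0.2 kcal/mol to the computed -24.8 kcal/mol, inside that rule's margin of 0.2 kcal/mol; on this step the class's rule is the closer of the two. With the geometries unchanged, a better level, ωB97M-V/def2-TZVP, gives this step an electronic reaction energy of -33.5 kcal/mol.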